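How high is the barrier when this iron complex meets the ketone? Good question, and we will get there, but start with the drawing and keep the energy for the end.

`C=C(C)[C@@H]1CC[C@]2(C)CC[C:5](=[O:1])[C@H](C)[C@]2(O)C1.[FeH2:3]<-1<-2(<-[C-]#[O+])<-[NH:7](CC[P:8]2(C)C)CC[P]1(C)C>>C=C(C)[C@@H]1CC[C@]2(C)CC[C@H:5]([O-:1])[C@H](C)[C@]2(O)C1.[FeH+:3]<-1<-2(<-[P:8](CC[NH:7]2CC[P]1(C)C)(C)C)<-[C-]#[O+]`

What happens here is the shift of a hydride from a pincer complex of iron to a carbonyl group, as far as the ion pair. Take the organic partner first: fused six-membered rings carry the ketone, where C5 holds O1, with a methyl group on the neighbouring carbon. One ring-fusion carbon bears a hydroxyl group, the other a methyl group, and an isopropenyl group sits on the far ring. Structures and energies come from a neural network potential named OrbMol v2. Now turn to the metal. At the start Fe3 holds carbon monoxide and an amine pincer with two dimethylphosphino arms. Ethylene bridges run from N7 to the phosphorus atoms, one of which is P8, and N7 carries H7. Fe3 also carries H3a and H3b. In the drawing an arrow marks a bond for which the ligand gives both electrons. In the drawing C5-H3a forms, and Fe3-H3a breaks.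

The drawing leaves some things open. How do the partners sit at the start? Which spin state applies? What holds O1 at the end, and where does H3a finish?

Begin before the step. The two molecules lie together as one complex at the start. All three points were computed with paired spins, as a singlet. Bond lengths at the start and the end are left out, as too few were checked.

Now walk to the transfer itself. C5-H3a reads 1.60 Å at the saddle point, and Fe3-H3a is 1.66 Å in the transition state. At the saddle point O1-C5 measures 1.25 Å. At the saddle point O1···H7 is 2.36 Å, and at the saddle point N7-H7 reads 1.02 Å. Fe3-H3b measures 1.54 Å at the saddle point. At the transition state Fe3-P8 comes to 2.21 Å, and Fe3-N7 stands at 2.07 Å at the saddle point.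

After the step, the drawing puts a negative charge on O1 and a positive charge on Fe3, while H3b stays on the metal and H7 stays on N7. The step ends at an ion pair, in which O1 is held by H7 on N7. At the end H3a still bridges to Fe3, a contact that is not drawn.

That leaves your question. OrbMol v2 approximates ωB97M-V/def2-TZVPD, and a small network trained at that level on similar steps corrected its electronic energies. Electronic energies include no zero-point energy, and a hydrogen moves in this step. The zero is the starting minimum, with gas-phase electronic energy. The answer is a climb of 9.3 kcal/mol to the saddle point. Only one starting arrangement and conformer of the partners was followed. The second minimum sits 7.3 kcal/mol above the first. The ion pair then faces a barrier that comes to 2.0 kcal/mol for the way back. One barrier of the step, forward or back, is near the error of the method. The earlier and later steps of the cycle were left out.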